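Begin at the reactant end of the path, with every bond still as drawn. The reactant is `[H]/N=C/[C:7](=C)[C:2](=C)/[C-:8]=[O+:6]/[H]`. What does the drawing say? C7 is a carbon that carries a methylene end and the imine arm. It is bonded to C2, which carries a methylene end of its own. C2 in turn is bonded to C8, the carbon with the formal negative charge, and C8 is bonded to O6, the oxygen that bears a hydrogen and the formal positive charge.

The product is `[H]/N=C/[C:7](=C)[C:8]([OH:6])=[C:2]=C`. Here C7 is attached to C8. C8 bears O6 as a hydroxyl group, and C2 is now the middle carbon of a cumulated pair of double bonds. The formal charges are gone. Reading one drawing against the other gives the list of changes. C8-C7 forms. C2-C7 breaks. C8-O6 drops to a single bond, and C8-C2 rises to a double bond. So the carbon C7, with everything that hangs on it, moves from C2 to the neighbouring C8. At the transition state C2, C7 and C8 make up a ring of three atoms, and the bond to O6 lies outside that ring.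

The drawings settle nothing beyond this, and a sceptic has to ask for the rest. Where on the path does the transition state lie? How far has each of the two bonds to C7 come there? Is the change spread over one stage or several? How high is the climb?

Any talk of how far a bond has come needs a definition, and any energy needs a convention. For the bonds, the charges are IAO charges and the bond orders are of Wiberg's kind, in the IAO basis. For the energies, the level is B3LYP-D3(BJ)/def2-SVP in the gas phase and the energies are given in electronic energy, unless something else is named; a barrier is counted from the minimum at the reactant end of the path.

Now the top of the path. What has to be looked at there is the triangle itself, that is, the two distances from C7 to its old and new partner and the bond order along each. The calculation finds that at 44% of the stretch of the path in which the bonds change the electronic energy at B3LYP-D3(BJ)/def2-SVP in the gas phase is 30.0 kcal/mol above the minimum at the reactant end of the path, with C8-C7 at 1.69 Å (bond order 0.61), C2-C7 at 1.66 Å (0.64). As to location, the transition state comes at 44% of the stretch of the path in which the bonds change, and judged by how far the bond changes have come, the transition state is central. Which of the two bonds to C7 has come further at this point? In the computed bond orders, at the transition state, C8-C7 is further along than C2-C7. A second way to put the same question is to ask where each bond passes the midpoint of its own change. C8-C7 reaches half of its change at 40% of the stretch of the path in which the bonds change. C2-C7 reaches half of its change at 52% of that stretch. On the number of stages, along the path the bonds change in one stage.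

Next, the product side of the top. What remains of the triangle, and what is the energy once C7 has gone across? There, at 74% of the stretch of the path in which the bonds change the electronic energy at B3LYP-D3(BJ)/def2-SVP in the gas phase is 9.5 kcal/mol above the minimum at the reactant end of the path, with C8-C7 at 1.53 Å (bond order 0.92), C2-C7 at 2.03 Å (0.14).

That leaves the height of the climb, and whether it depends on the method used for the energy. The path's own value is a barrier in electronic energy above the minimum at the reactant end of the path at B3LYP-D3(BJ)/def2-SVP in the gas phase that comes to 30.0 kcal/mol. A single-point energy on the same geometries yields a barrier in electronic energy above the minimum at the reactant end of the path at ωB97M-V/def2-TZVP//B3LYP-D3(BJ)/def2-SVP in the gas phase that comes to 33.7 kcal/mol.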